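Before any number is trusted, the atoms have to be counted. In `Fc1cccc([C@@H:6]([CH2:9][CH:5]=[CH2:4])[CH:1]=[CH2:8])c1` six carbons make up the ring of reacting atoms: going round, C6, C1, C8, C4, C5 and C9, and then back to C6. C6 is the carbon that carries the fluorophenyl ring. It also carries a vinyl group, C1 and C8, and an allyl group, which starts at the methylene C9 and runs through C5 to the terminal C4. The product is `Fc1cccc(/[CH:6]=[CH:1]/[CH2:8][CH2:4][CH:5]=[CH2:9])c1`. Reading one structure against the other gives the list of changes. C9-C6 breaks. C4-C8 forms, joining the two terminal methylene carbons. C6-C1 rises to a double bond and C1-C8 drops to a single bond. C5-C9 rises to a double bond and C4-C5 drops to a single bond. At the transition state the six atoms take the boat shape.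

The drawings say what changes and are silent on everything else. Where do the atoms stand at the two ends of the stretch in which the bonds change? How high is the barrier? Where on that stretch does the transition state lie? Which of the two sigma bonds, the one that is lost or the new one, moves first?

Two conventions have to be fixed before a number means anything. On the bonds, the bond orders are of Wiberg's kind, in the IAO basis. On the energies, what follows is electronic energy at B3LYP-D3(BJ)/def2-SVP in the gas phase wherever nothing else is named, with each barrier counted from the minimum at the reactant end of the path.

Start at the reactant end and look at two distances across the ring, the gap between the terminal carbons and the bond that holds the allyl group to the benzylic carbon. In the calculation, 2% into the stretch of the path in which the bonds change, the electronic energy at B3LYP-D3(BJ)/def2-SVP in the gas phase stands at 16.3 kcal/mol above the minimum at the reactant end of the path; C4-C8 is 2.77 Å long (bond order 0.02), C9-C6 is 1.70 Å long (0.87).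

The next thing to know is the top of the path. The climb comes out as a 33.9 kcal/mol barrier in electronic energy above the minimum at the reactant end of the path at B3LYP-D3(BJ)/def2-SVP in the gas phase. A sceptic asks for a second opinion on the same geometry, and the other functional returns a 43.2 kcal/mol barrier in electronic energy above the minimum at the reactant end of the path at ωB97M-V/def2-TZVP//B3LYP-D3(BJ)/def2-SVP in the gas phase. As for the place of that top, the transition state lies at 49% of the stretch of the path in which the bonds change.

Then the question of sequence. Two sigma bonds trade places in this ring, and the drawn structures are silent on their timing. According to the computed bond orders, along the path C4-C8 lags behind C9-C6.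

What remains is the product end. The same two distances are the ones to look at again, together with the energy that is still stored there. Close to the end of the stretch, 97% into the stretch of the path in which the bonds change, the electronic energy at B3LYP-D3(BJ)/def2-SVP in the gas phase stands at 12.2 kcal/mol above the minimum at the reactant end of the path; C4-C8 is 1.71 Å long (bond order 0.89), C9-C6 is 2.66 Å long (0.03).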